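What happens in this enol ester when its acyl group changes oxygen, and how high is the barrier for that step?

Read the drawing first: `CC[C:3](=[O:5])/[CH:7]=[C:9](/C)[O:1][C:2](=O)C1OCCO1>>CC/[C:3]([O:5][C:2](=O)C1OCCO1)=[CH:7]/[C:9](C)=[O:1]`. As drawn, from left to right, this step is a 1,5-shift of an acyl group between the two oxygens of an enol ester of a 1,3-dicarbonyl compound.

Now take the reactant group by group. C3 is a ketone carbon: it carries an ethyl group, a double bond to O5 and a single bond to C7. C7 carries one hydrogen and a double bond to C9. C9 carries a methyl group and a single bond to O1. O1 links C9 to C2, the carbonyl carbon of the ester. Beyond its bond to O1, C2 carries an unlabelled carbonyl oxygen and a carbon of a five-membered ring. That ring holds two oxygens and three carbons, and the ring carbon attached to C2 stands between the two ring oxygens. The atoms O5, C3, C7, C9 and O1 make up an open chain of five with an oxygen at each end. C2 is attached at the O1 end, and O5 at the other end bears no acyl group.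

Now the changes. O5-C2 forms and O1-C2 breaks, and these are the two bonds that appear and vanish in the drawing. Along the chain, four bonds change their order: C3-C7 rises to a double bond, C9-O1 rises to a double bond, O5-C3 drops to a single bond, and C7-C9 drops to a single bond. The five-membered ring, the carbonyl group at C2, the ethyl group, the methyl group and the hydrogen on C7 stay as drawn.

What is new in the product is an ester link at O5, joining C3 to C2, and a ketone at C9, which now bears a double bond to O1. C3 now bears the ester oxygen and a double bond to C7.

Counted from the reactant at its lowest located minimum; in this class one molecule passes through the saddle point; all at B3LYP-D3(BJ)/def2-SVP, geometries and harmonic frequencies too, as an ideal gas at 298.15 K and 1 atm. A Gibbs free energy of activation adds to the electronic barrier the changes in zero-point energy, thermal enthalpy and, times minus the temperature, entropy. A correction of -0.7 kcal/mol leads from 11.4 kcal/mol in electronic energy to 10.7 kcal/mol in free energy. Over 213 counted reactions of the class: a median of +0.7 kcal/mol, -0.2 kcal/mol to +1.6 kcal/mol for four in five; here it lies under that range. A margin of 0.9 kcal/mol around the electronic barrier plus 0.7 kcal/mol took in at least four in five of these reactions: keep it for a further reaction. For this reaction the sum is 12.1 kcal/mol, the computed barrier 10.7 kcal/mol: a gap of 1.4 kcal/mol, outside the margin.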